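In `CO[C:6](=[S:8])[O:9][c:7]1ccc(OC(C)C)cc1>>CO[C:6]([S:8][c:7]1ccc(OC(C)C)cc1)=[O:9]`, the bond C7-S8 forms and the bond C7-O9 breaks. C6-S8 drops to a single bond and O9-C6 rises to a double bond. The ring carbon C7 carries O9 on the left of the arrow and S8 on the right, while C6 keeps its methoxy group on both sides and the isopropoxy group on the ring stays untouched. The step drawn here, read from left to right, is a 1,3 shift of an aryl group from oxygen to sulfur in O-aryl thiono compounds.

What has to be known now? How high does the saddle point between these two structures lie? And when somebody quotes "the barrier", which quantity is meant: what kind of energy, counted from which starting point? A drawing answers neither question, and a figure answers them once its terms are stated. Here are the terms: unless the sentence names something else, read every energy as electronic energy at ωB97M-V/def2-TZVP on geometries from B3LYP-D3(BJ)/def2-SVP in the gas phase and every barrier as measured from the reactant at its lowest located minimum.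

On those terms the step faces a barrier that comes to 48.0 kcal/mol in electronic energy above the reactant at its lowest located minimum at ωB97M-V/def2-TZVP//B3LYP-D3(BJ)/def2-SVP in the gas phase. A careful reader asks at once how that figure moves from one kind of energy to the next. The first move brings a barrier that comes to 46.1 kcal/mol in electronic energy with zero-point energy above the reactant at its lowest located minimum at ωB97M-V/def2-TZVP//B3LYP-D3(BJ)/def2-SVP in the gas phase. Going from electronic energy to electronic energy with zero-point energy at B3LYP-D3(BJ)/def2-SVP in the gas phase lowers the barrier, counted from the reactant at its lowest located minimum, by 1.9 kcal/mol.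

What of the enthalpy? The enthalpy of activation is the enthalpy of the saddle point minus the enthalpy of the reactant. Here the step shows a barrier that comes to 46.1 kcal/mol in enthalpy above the reactant at its lowest located minimum at ωB97M-V/def2-TZVP//B3LYP-D3(BJ)/def2-SVP in the gas phase. Going from electronic energy to enthalpy at B3LYP-D3(BJ)/def2-SVP in the gas phase lowers the barrier, counted from the reactant at its lowest located minimum, by 1.9 kcal/mol.

Where does the free energy stand? The harmonic treatment yields a barrier that comes to 46.9 kcal/mol in free energy (harmonic, 1 atm) above the reactant at its lowest located minimum at ωB97M-V/def2-TZVP//B3LYP-D3(BJ)/def2-SVP in the gas phase. Does the handling of the low modes matter? The treatment after Grimme brings a barrier that comes to 46.3 kcal/mol in free energy (low modes after Grimme, 1 atm) above the reactant at its lowest located minimum at ωB97M-V/def2-TZVP//B3LYP-D3(BJ)/def2-SVP in the gas phase. Going from electronic energy to free energy (low modes after Grimme, 1 atm) at B3LYP-D3(BJ)/def2-SVP in the gas phase lowers the barrier, counted from the reactant at its lowest located minimum, by 1.7 kcal/mol.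

One choice remains open within the free energy: the standard state. With the harmonic treatment, the calculation arrives at a barrier that comes to 46.9 kcal/mol in free energy (harmonic, 1 M) above the reactant at its lowest located minimum at ωB97M-V/def2-TZVP//B3LYP-D3(BJ)/def2-SVP in the gas phase. With the low modes after Grimme, the same standard state brings a barrier that comes to 46.3 kcal/mol in free energy (low modes after Grimme, 1 M) above the reactant at its lowest located minimum at ωB97M-V/def2-TZVP//B3LYP-D3(BJ)/def2-SVP in the gas phase.

From where, then, does the count begin? Every figure up to here starts from the reactant at its lowest located minimum. The minimum at the reactant end of the path is a starting point of its own, and the step has a barrier that comes to 44.2 kcal/mol in electronic energy above the minimum at the reactant end of the path at ωB97M-V/def2-TZVP//B3LYP-D3(BJ)/def2-SVP in the gas phase.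

Where does the step lead? The step shows a reaction energy that comes to -17.2 kcal/mol in electronic energy between the minima at the two ends of the path at B3LYP-D3(BJ)/def2-SVP in the gas phase. The step ends with a reaction energy that comes to -19.5 kcal/mol in electronic energy between the minima at the two ends of the path at ωB97M-V/def2-TZVP//B3LYP-D3(BJ)/def2-SVP in the gas phase.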